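On seeing `C[C:8](C)=[C:7](C)[NH:4][C:9](=O)O` and `[H]/[N:4]=[C:7](\C)[C:8](C)(C)[C:9](=O)O`, the forecaster thought of a carboxyl group hopping from nitrogen to carbon. As drawn, C9 is bonded to N4 in the reactant and to C8 in the product. N4-C9 breaks and C9-C8 forms. N4-C7 rises to a double bond, and C7-C8 drops to a single bond. The labelled reaction is `C[C:7](=[C:8](C)C)[NH:4][C:9](=O)O>>[H]/[N:4]=[C:7](\C)[C:8](C)(C)[C:9](=O)O`. C8 carries two methyl groups, C7 carries one methyl group, and C9 is the carbon of the acid group.

The forecaster reasoned that only four atoms share the work, so that the transition state should be a tight ring of four atoms. It pictured C9 as partly bonded to both N4 and C8 at the top of the climb. The forecaster judged a shift of this sort across three atoms to be electronically unfavourable, and it thought that the carbonyl group on C9 could relieve that only in part. The forecaster argued that C8 would have to become a quaternary carbon, and it expected this to add to the cost. It reasoned that the nitrogen should push electron density toward C8, but it thought that the bond to be broken would be a strong one of the amide kind. On the balance of amide lost and imine made, the forecaster expected the two ends of the path to lie close in energy. The forecaster concluded that such a step, through so tight a ring, should have a central transition state with both changing bonds stretched, and that the barrier should be high.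

Now to the optimised saddle point, where the reacting atoms N4, C7, C8 and C9 make a ring of four atoms. Its geometry has a C9-C8 distance of 2.01 Å at the transition state, against a C9-C8 distance of 1.53 Å at the product end of the path. The blind forecast of 2.15 Å for C9-C8 at the transition state came out 0.14 Å too long, which counts as a hit. The bond to nitrogen comes next: the calculation starts from an N4-C9 distance of 1.37 Å at the reactant end of the path and finds an N4-C9 distance of 1.51 Å at the transition state. On that distance, the forecast of 1.85 Å for N4-C9 came out 0.34 Å too long.

The lengths tell only part of how far the bonds have come, and bond orders tell the rest. A word on definitions: the bond orders are of Wiberg's kind, in the IAO basis and the charges are IAO charges, at B3LYP-D3(BJ)/def2-SVP. By that count, C9-C8 has made 47% of its change in bond order at the transition state, and N4-C9 has made 30% of its change in bond order. On average the two forming and breaking bonds stand at 38% of their change in bond order. As for where the saddle point sits on the path, the blind forecast that the transition state would be central does not hold: this is an early transition state.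

What is left is the height of the climb. For the energies, what follows is electronic energy at ωB97M-V/def2-TZVP on geometries from B3LYP-D3(BJ)/def2-SVP in the gas phase wherever nothing else is named, with each barrier counted from the minimum at the reactant end of the path. The two ends of the path are separated by a 3.8 kcal/mol reaction energy in electronic energy between the minima at the two ends of the path at ωB97M-V/def2-TZVP//B3LYP-D3(BJ)/def2-SVP in the gas phase. At this level, the two ends lie further apart in energy than the forecaster expected. The computed climb comes out as a barrier of 58.8 kcal/mol in electronic energy above the minimum at the reactant end of the path at ωB97M-V/def2-TZVP//B3LYP-D3(BJ)/def2-SVP in the gas phase. The blind forecast of 42.0 kcal/mol for the barrier in electronic energy above the minimum at the reactant end of the path at ωB97M-V/def2-TZVP//B3LYP-D3(BJ)/def2-SVP in the gas phase came out 16.8 kcal/mol too low.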